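A: Read the bonds off `C1N=[C:2]([CH3:5])[O:1][CH2:4]1>>C(N=[C:2]=[CH2:5])[CH:4]=[O:1].[H][H]`. H5-H4 forms. C5-H5 breaks, C2-O1 breaks and C4-H4 breaks.
B: So the reactant `[CH3:5][C:2]1=NC[CH2:4][O:1]1` is a ring of five atoms with a methyl group on C2, and that ring opens at the carbon-oxygen bond. What sits around the reacting atoms?
A: C2 is double-bonded to the ring nitrogen and carries both O1 and the methyl carbon C5. C4 is a ring methylene bonded to O1. In the products C4-O1 rises to a double bond and C5-C2 rises to a double bond, which gives `[CH2:5]=[C:2]=NC[CH:4]=[O:1]` beside `[H][H]`.
B: Two hydrogens from two different carbons have to meet. What ring do the reacting atoms draw?
A: H5, C5, C2, O1, C4 and H4 form a ring of six atoms at the saddle point.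
B: Then my questions are these. How long are the four bonds there? Has the ring opening come as far as the hydrogen loss?

The data set of Grambow, Pattanaik and Green reports no path followed down from this saddle point; it checked that the motion of the imaginary mode fits the bonds that change. The saddle point and the energies at B97-D3/def2-mSVP are the set's: electronic energies in the gas phase, each side as the set optimised it, the molecules of a side together as one complex. Ours, at B3LYP-D3(BJ)/def2-SVP on the set's geometries, are the bond orders (Wiberg, IAO basis), the IAO charges and any energy named at that level.

A: The optimised saddle point has lengths of 0.89 Å for H5-H4 and 1.75 Å for C5-H5 and 1.57 Å for C2-O1 and 1.74 Å for C4-H4 at the transition state.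
B: What are the reference lengths for the bonds that break?
A: The calculation finds C5-H5 at 1.09 Å in the reactant, C4-H4 at 1.10 Å and C2-O1 at 1.38 Å. On the product side stands H5-H4 at 0.75 Å in the products' complex.
B: Now compare the two bonds to hydrogen.
A: At the transition state, C5-H5 and C4-H4 are about equally far along.
B: And the carbon-oxygen bond against them?
A: At the transition state, C2-O1 is less advanced than C5-H5, and C4-H4 is further along than C2-O1 at the transition state. In shares: C2-O1 has made 31% of its change in bond order at the transition state, while C5-H5 has made 70% of its change in bond order.
B: Does the new bond between the hydrogens also outrun the ring opening?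
A: H5-H4 is further along than C2-O1 at the transition state.
B: Which side does the saddle point look like overall?
A: The transition state is central; on average the four forming and breaking bonds stand at 57% of their change in bond order at the transition state.
B: Do the two hydrogens carry the same charge as they meet?
A: For H4 the charges give H4 with a charge of 0.14 e in the reactant and H4 with a charge of -0.07 e at the transition state. For H5 they give H5 with a charge of 0.16 e in the reactant and H5 with a charge of 0.08 e at the transition state.
B: How high is the climb?
A: The computed value is a 98.5 kcal/mol barrier above the reactant.
B: How do the two sides compare?
A: Between them lies a 51.8 kcal/mol reaction energy.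
B: And the way back?
A: It has a 46.7 kcal/mol reverse barrier above the products' complex.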